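`C[C:9]1(C)[O:3][CH:2]=[C:7]1C(F)F>>C[C:9](C)=[C:7](C(F)F)[CH:2]=[O:3]`

`CCC(=O)[C:7]1=[CH:2][O:3][C:9]1(C)C>>CCC(=O)[C:7]([CH:2]=[O:3])=[C:9](C)C`

Taken from left to right as drawn, the one reaction is a four-electron ring opening of a 2H-oxete and so is the other.

The one change between the two reactions is the group on C7: a difluoromethyl group in the difluoromethyl member, a propanoyl group in the propanoyl member. The difluoromethyl group is bound through the carbon that bears both fluorine atoms, the propanoyl group through its carbonyl carbon. On the left-hand side of each reaction stands a four-membered ring of one oxygen and three carbon atoms. In it O3 is bonded to C2 and C9, C2 to C7 by a double bond, and C7 to C9 by a single bond. The right-hand side of each reaction is an open-chain aldehyde with C2 as the aldehyde carbon. O3-C9 is lost, and no new connection between atoms appears. O3-C2 rises to a double bond, C7-C9 rises to a double bond, and C2-C7 drops to a single bond. On both sides the changed group stands directly on C7, an atom whose bonds change, and next to C2 and C9. The fluorine atoms of the one group and the carbonyl oxygen and ethyl end of the other lie further off.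

A reaction energy is, for both members, the difference between the reactant and the product, each at its lowest located minimum, left-hand side subtracted from right-hand side; which member has the lower, that is the more negative, reaction energy is said only for differences above 1.0 kcal/mol; neither the kind of energy nor the medium changes: each number is an electronic reaction energy in the gas phase; reactants and products keep the structures optimised at B3LYP-D3(BJ)/def2-SVP, at whichever level their energy is computed.

At M06-2X/def2-TZVP the reaction energy of the difluoromethyl member is -19.7 kcal/mol and that of the propanoyl member -13.4 kcal/mol; the difluoromethyl member's reaction energy is the lower of the two, by 6.3 kcal/mol.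

For the reaction energy at ωB97M-V/def2-TZVP the calculation returns -18.8 kcal/mol for the difluoromethyl member and -12.9 kcal/mol for the propanoyl member; the difluoromethyl member's reaction energy is the lower of the two, by 5.9 kcal/mol.

The difference, the propanoyl member's reaction energy less the difluoromethyl member's, is itself a reaction energy: that of a formal exchange, the propanoyl member's reaction run forwards and the difluoromethyl member's run backwards.

As the level changes, the difluoromethyl member's reaction energy shifts by +0.9 kcal/mol, the propanoyl member's by +0.5 kcal/mol; the difference was +6.3 kcal/mol and becomes +5.9 kcal/mol: a change of 0.4 kcal/mol.

Within the class (368 counted pairs from 264 reactions), this change of level shifts a reaction energy by 0.3 kcal/mol and the difference within a pair by 0.4 kcal/mol, median sizes; in eight pairs out of ten the difference changes by at most 0.8 kcal/mol; a lower member is named at M06-2X/def2-TZVP in 296 pairs; at ωB97M-V/def2-TZVP that member stays lower in 280, gives way in none, and the call is too close in 16; this pair was itself counted.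

If a further pair from the class is to be judged, estimate the difference at ωB97M-V/def2-TZVP by the one at M06-2X/def2-TZVP; eight times out of ten the two lie within 0.8 kcal/mol; of the 296 ranked pairs the ranking survives in 280; single reaction energies are shifted no more than differences in this class: 0.3 kcal/mol against 0.4 kcal/mol in the median; the 0.8 kcal/mol reflects how the differences scatter, not how accurate either level is.

In this pair the difference changes by 0.4 kcal/mol, within the rule's 0.8 kcal/mol; at M06-2X/def2-TZVP as at ωB97M-V/def2-TZVP, the lower reaction energy belongs to the difluoromethyl member.

How often such an estimate holds was counted on some computed cases of the class; for further cases it may hold less often.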